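I start with what is drawn. The reactant is `N#Cc1ccc([C@@H:3]2[CH:7]=[CH:4][CH2:1][C:8](=O)[O:2]2)cc1`. It holds a six-membered lactone ring. I walk round it: O2, C3, C7, C4, C1, C8, and back to O2. C3 carries the aryl group, a phenyl ring with a cyano group at its para position. C3 is also bonded to the ring oxygen O2. C7 and C4 share the ring's double bond. C1 is a methylene. C8 is the carbonyl carbon.

Now the fork. Both paths change the same bonds. C3-O2 breaks. C1-C8 breaks. That releases carbon dioxide, `O=C=O`, as C8-O2 rises to a double bond. C7-C3 rises to a double bond. C1-C4 rises to a double bond. C4-C7 drops to a single bond. What is left is an aryl diene. The paths differ only in the geometry at the new C7-C3 double bond. One I call the E-alkene path, giving `C=C/C=C/c1ccc(C#N)cc1`. The other is the Z-alkene path, giving `C=C/C=C\c1ccc(C#N)cc1`. In full, the E-alkene path reads `N#Cc1ccc([C@@H:3]2[CH:7]=[CH:4][CH2:1][C:8](=O)[O:2]2)cc1>>N#Cc1ccc(/[CH:3]=[CH:7]/[CH:4]=[CH2:1])cc1.O=[C:8]=[O:2]`.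

What would one expect from the structures alone? The forecaster reasoned that the pericyclic core is identical in both paths. The difference should then come from how the aryl group on C3 is placed. The forecaster pictured one placement with the aryl group turned outward, which it thought would lead to the E-alkene. It reasoned that this placement would let the aryl group conjugate with the developing double bond without twisting. The other placement was thought to put the aryl group over the C4 side and to force a twist. The cyano group should act on both paths equally, the forecaster argued. The forecaster expected that the E-alkene path would have the lower barrier by a small margin.

Before any energy I fix the convention: the level is ωB97M-V/def2-TZVP//B3LYP-D3(BJ)/def2-SVP in the gas phase and the energies are given in electronic energy, unless something else is named; a barrier is counted from the reactant at its lowest located minimum. On the ordering, the blind forecast that the E-alkene path would have the lower barrier holds: the barrier in electronic energy above the reactant at its lowest located minimum at ωB97M-V/def2-TZVP//B3LYP-D3(BJ)/def2-SVP in the gas phase on the Z-alkene path, 46.1 kcal/mol, is higher than that on the E-alkene path, 39.5 kcal/mol. As for the size of the difference, the blind forecast of 3.0 kcal/mol for the gap by which the E-alkene path would lie below the other, both barriers taken in electronic energy above the reactant at its lowest located minimum at ωB97M-V/def2-TZVP//B3LYP-D3(BJ)/def2-SVP in the gas phase, came out 3.6 kcal/mol too small.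

I commit to the verdict as computed. The barrier in electronic energy above the reactant at its lowest located minimum at ωB97M-V/def2-TZVP//B3LYP-D3(BJ)/def2-SVP in the gas phase of the E-alkene path lies 6.6 kcal/mol below that of the Z-alkene path. The E-alkene path is favoured over the Z-alkene path, of the paths computed.

Next, the two ends of the reaction. I ask what each product side is worth. In the calculation, the reaction energy in electronic energy between the separate, relaxed molecules of the two sides at ωB97M-V/def2-TZVP//B3LYP-D3(BJ)/def2-SVP in the gas phase on the E-alkene path, -2.3 kcal/mol, is lower than that on the Z-alkene path, 0.1 kcal/mol.

Now the transition states. What sets them apart? I need bond orders for that, and the bond orders are of Wiberg's kind, in the IAO basis, at B3LYP-D3(BJ)/def2-SVP. I take position along the path as my opening question. The transition state is central in both paths. Then I ask which breaking bond has come how far. At the E-alkene transition state, C1-C8 is less advanced than C3-O2. At the Z-alkene transition state, C3-O2 is further along than C1-C8. I check what the paths share. The two paths are about the same in the mean share of their change in bond order that the two breaking bonds have made and the share of its change in bond order that C3-O2 has made, all at the transition state. The carbon-carbon break is where I look next. For that bond, the share of its change in bond order that C1-C8 has made at the E-alkene transition state, 31%, is smaller than that at the Z-alkene transition state, 37%. One index covers all changing bonds at once, and there the synchronicity at the E-alkene transition state, 0.61, is smaller than that at the Z-alkene transition state, 0.67.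

One check remains: the barriers at the level of the geometries themselves. There the barrier in electronic energy above the reactant at its lowest located minimum at B3LYP-D3(BJ)/def2-SVP in the gas phase on the Z-alkene path, 38.1 kcal/mol, is higher than that on the E-alkene path, 32.2 kcal/mol.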